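`C/[CH:7]=[N+:8](/C)[O-:2].CO[C:1](C)=[CH2:9]>>CO[C@@:1]1(C)[C@H:7](C)[N:8](C)[O:2][CH2:9]1`

`C/[CH:7]=[N+:8](/C)[O-:2].C[C:1](C(F)(F)F)=[CH2:9]>>C[C@H:7]1[N:8](C)[O:2][CH2:9][C@:1]1(C)C(F)(F)F`

One class holds both reactions shown: taken from left to right as drawn, either one is a 1,3-dipolar cycloaddition of a nitrone to an alkene.

Note to self: the nitrone on the left is identical in both reactions, and the alkene has the same skeleton in both. In the nitrone, C7 carries a methyl group and a hydrogen and is double-bonded to N8; N8 carries a methyl group and O2, with the positive formal charge on N8 and the negative one on O2. The alkene has C1 double-bonded to C9, a methylene end, and C1 carries a methyl group and one further group. The right-hand side of each reaction is a single molecule, a five-membered ring running C1, C7, N8, O2, C9. New on the right, for both members: the bonds C7-C1 and O2-C9, which close the ring. C7-N8 drops to a single bond, C1-C9 drops to a single bond, and the formal charges on N8 and O2 are gone. The one changed group is that further group on C1: a methoxy group, bound through its oxygen, in the methoxy member, and a trifluoromethyl group, bound through its carbon, in the trifluoromethyl member. On the left it sits directly on C1, an alkene carbon whose bonds change. On the right it sits on that same atom, now a ring carbon bonded to C7 and C9.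

The structures of reactants and products were optimised once, at B3LYP-D3(BJ)/def2-SVP, and both levels use them; lower means more negative or less positive, and a lower member is named only where the two differ by more than 1.0 kcal/mol; right-hand side less left-hand side, taken between the separate, relaxed molecules of the two sides: that is either member's reaction energy; the four reaction energies are electronic energies, computed for the gas phase. At B3LYP/def2-SVP the methoxy member shows a reaction energy of -12.1 kcal/mol, the trifluoromethyl member one of -19.0 kcal/mol; the difference comes to 6.9 kcal/mol, and the lower value belongs to the trifluoromethyl member. For the reaction energy at B3LYP-D3(BJ)/def2-SVP the calculation returns -20.2 kcal/mol for the methoxy member and -27.4 kcal/mol for the trifluoromethyl member: the trifluoromethyl member is lower in reaction energy by 7.2 kcal/mol. The trifluoromethyl member's reaction energy less the methoxy member's equals the energy of an exchange on paper, in which the trifluoromethyl member's reaction runs forwards and the methoxy member's backwards. From B3LYP/def2-SVP to B3LYP-D3(BJ)/def2-SVP, -8.1 kcal/mol is the shift of the methoxy member's reaction energy and -8.4 kcal/mol that of the trifluoromethyl member's; that takes the difference from -6.9 kcal/mol to -7.2 kcal/mol: a change of 0.3 kcal/mol. For 542 counted pairs from 654 reactions of the class, signs aside, the median is 7.2 kcal/mol for a reaction energy's shift and 0.6 kcal/mol for a difference's change, and 1.2 kcal/mol bounds the change in eight pairs out of ten; a lower member is named at B3LYP/def2-SVP in 382 pairs; at B3LYP-D3(BJ)/def2-SVP that member stays lower in 344, gives way in 2, and the call is too close in 36; this pair was itself counted for the class. Given a further pair from this class, the difference at B3LYP/def2-SVP is kept as the estimate at B3LYP-D3(BJ)/def2-SVP, with 1.2 kcal/mol either way covering eight cases out of ten; the ranking is kept in 344 of 382 ranked pairs; one reaction energy alone shifts by 7.2 kcal/mol in the median, at least double the 0.6 kcal/mol of a difference; the 1.2 kcal/mol reflects how the differences scatter, not how accurate either level is. The rule, applied to this pair, misses by 0.3 kcal/mol, within the 1.2 kcal/mol allowed; the trifluoromethyl member stays the lower member, at B3LYP/def2-SVP and at B3LYP-D3(BJ)/def2-SVP.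

How often such an estimate holds was counted on some computed cases of the class; for further cases it may hold less often.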